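I read a step like this from the frontier orbitals outward, and that needs the two molecules named: partner A is `C1COC([Se:7]C2OCCO2)O1`, which bears Se7, and partner B is `C[C:4](=[O:1])[O:6][OH:8]`, which bears O1, C4, H8, O6 and O8. Partner A has the HOMO of partner A at -5.8 eV at B3LYP-D3(BJ)/def2-SVP and the LUMO of partner A at 0.2 eV at B3LYP-D3(BJ)/def2-SVP. Partner B has the HOMO of partner B at -7.8 eV at B3LYP-D3(BJ)/def2-SVP and the LUMO of partner B at -0.4 eV at B3LYP-D3(BJ)/def2-SVP.

The change on the page is `C1COC([Se:7]C2OCCO2)O1.C[C:4](=[O:1])[O:6][OH:8]>>C1COC([Se:7](C2OCCO2)=[O:8])O1.C[C:4]([OH:1])=[O:6]`. The step drawn here, read from left to right, is an oxidation of a selenide to the selenoxide by a peracid.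

Se7 carries two five-membered rings, each joined to it through the carbon that sits between two ring oxygens. In partner B, O8 holds H8 and is tied to O6, and O6 is tied to C4, which is double-bonded to O1. Two bonds form, Se7-O8 and H8-O1. Two bonds break, O8-O6 and O8-H8. On the drawing, C4-O1 drops to a single bond and O6-C4 rises to a double bond.

Which orbital pairing is the closer one? The gap from the HOMO of partner A to the LUMO of partner B at B3LYP-D3(BJ)/def2-SVP, 5.4 eV, is smaller than the gap from the HOMO of partner B to the LUMO of partner A at B3LYP-D3(BJ)/def2-SVP, 8.0 eV.

What does the transition state look like, and which bonds are moving there? The optimised saddle point has a single imaginary frequency of 297i cm-1 and lengths of 2.48 Å for Se7-O8 and 1.85 Å for H8-O1 and 0.99 Å for O8-H8 and 1.69 Å for O8-O6 at the transition state. For scale, the peroxide link starts from an O8-O6 distance of 1.43 Å at the reactant end of the path. In the imaginary mode, of the stretching of the four forming and breaking bonds in the imaginary mode, O8-O6 makes up 53%. Likewise, of the stretching of the four forming and breaking bonds in the imaginary mode, Se7-O8 makes up 45%.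

How far has each bond come? Here the charges are IAO charges and the bond orders are of Wiberg's kind, in the IAO basis, at B3LYP-D3(BJ)/def2-SVP. On the oxygen-oxygen link and the new selenium contact, O8-O6 has covered 33% of the way to its product bond order at the transition state, and Se7-O8 has covered 24% of the way to its product bond order. For the hydrogen, H8-O1 has covered 12% of the way to its product bond order, and O8-H8 has covered -5% of the way to its product bond order. On average the four forming and breaking bonds stand at 16% of their change in bond order, and the transition state is early.

Which bonds change in what sequence? Along the path O8-O6 changes before O8-H8, and along the path H8-O1 lags behind Se7-O8. Along the path H8-O1 and O8-H8 change together. Overall, the path runs in one stage.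

Which partner gives electrons? Partner A has given up 0.29 e of charge at the transition state, and partner B has taken up 0.29 e of charge at the transition state. Selenium itself goes from -0.05 e on Se7 at the reactant end of the path to 0.11 e on Se7 at the transition state.

Now the energies. Unless something else is named, barriers are counted from the separated molecules and given in electronic energy, in the gas phase, at ωB97M-V/def2-TZVP//B3LYP-D3(BJ)/def2-SVP. What does it cost to bend each partner into shape? Partner A needs 3.7 kcal/mol of electronic energy to distort partner A into its transition-state shape at B3LYP-D3(BJ)/def2-SVP in the gas phase. Partner B needs 13.8 kcal/mol of electronic energy to distort partner B into its transition-state shape at B3LYP-D3(BJ)/def2-SVP in the gas phase. Once bent, the pair shows an electronic interaction energy of -19.7 kcal/mol between the two distorted partners at the transition state at B3LYP-D3(BJ)/def2-SVP in the gas phase.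

How high is the climb? The calculation gives a 10.6 kcal/mol barrier in electronic energy above the separated molecules at ωB97M-V/def2-TZVP//B3LYP-D3(BJ)/def2-SVP in the gas phase.

Where does the step end? It closes with a reaction energy of -27.7 kcal/mol in electronic energy between the separate, relaxed molecules of the two sides at ωB97M-V/def2-TZVP//B3LYP-D3(BJ)/def2-SVP in the gas phase.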